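Could you walk me through this step between an ylide and nitroethene, and tell me how far its barrier depends on the kind of calculation?

Let us begin with the groups on the reacting atoms, as drawn. In `C/[N+:9]([CH2-:7])=[CH:1]/C#N` a cyano group sits on C1 beside its one hydrogen, a methyl group sits on N9, and C7 is a methylene end with nothing else on it. N9 carries the formal positive charge and C7 the formal negative charge; N9 is joined to C1 by a double bond and to C7 by a single bond. In `O=[N+]([O-])[CH:3]=[CH2:4]`, which is nitroethene, the nitro group sits on C3 beside its one hydrogen, and C4 is a methylene end; C3 and C4 share the double bond. The product as drawn is `C[N:9]1[CH2:7][CH2:4][C@@H:3]([N+](=O)[O-])[C@@H:1]1C#N`. The step drawn here, read from left to right, is a 1,3-dipolar cycloaddition of an azomethine ylide to an alkene.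

Now pair the atoms. In the ylide, C1 and C7 are the two ends of a three-atom unit with N9 between them. The labels join C1 to C3, the carbon with the cyano group to the carbon with the nitro group, and C7 to C4, methylene end to methylene end. Two bonds form in this step, C1-C3 and C7-C4, and each joins carbon to carbon. The C3-C4 bond drops to a single bond. The ylide's carbon-nitrogen double bond is drawn as a single bond in the product, and the formal charges on N9 and C7 are gone. No atom leaves: every atom of the two molecules stands in the product. New in it is a five-membered ring of N9, C7, C4, C3 and C1. C1 now bears the cyano group and C3 the nitro group, each with one hydrogen, and both are drawn as stereocentres; N9 is a neutral ring nitrogen with its methyl group.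

Counted from the complex of the two partners: electronic energies, gas phase, geometries from B3LYP-D3(BJ)/def2-SVP throughout. From the separated molecules this step's barrier at B3LYP/def2-SVP reads -1.7 kcal/mol: the minus sign means that the saddle point lies below them; they first bind to a complex 4.6 kcal/mol below them, and from that complex the barriers here are counted. Keep basis-set superposition in mind: with a double-zeta basis, partners that sit close use each other's basis functions, so the complex and the saddle point both come out a few kcal/mol too low relative to the separated molecules. The barrier of this step: 2.9 kcal/mol at B3LYP/def2-SVP; 1.7 kcal/mol at B3LYP-D3(BJ)/def2-SVP; the move, -1.2 kcal/mol. Over 308 steps of the class, computed alike, that change has a median of -2.1 kcal/mol; its middle eight tenths run from -3.2 kcal/mol to -1.3 kcal/mol: this step lies over the upper end of that span. Add the class's median to a barrier at B3LYP/def2-SVP: in eight of ten or more of these steps the sum lay within 1.1 kcal/mol of the barrier at B3LYP-D3(BJ)/def2-SVP; on a next step of the class allow for as much. On this step itself 2.9 kcal/mol with the median added gives 0.8 kcal/mol, 0.9 kcal/mol from the 1.7 kcal/mol at B3LYP-D3(BJ)/def2-SVP: within that allowance; the allowance is the longer of the span's two sides, so a step beyond the span's nearer end can still lie within the allowance; with nothing added the two barriers lie 1.2 kcal/mol apart; this step is one of the 308 steps counted.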